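Bonds to make and break in `CC(=O)[N-:4]/[N+:3](C)=[N:1]/C.C1[CH:2]=[CH:6]1>>CC(=O)[N:4]1[N:3](C)[N:1](C)[C@@H:2]2C[C@H:6]12`: N1-C2 forms, N4-C6 forms, N1-N3 drops to a single bond, C2-C6 drops to a single bond, and nothing breaks outright. So two new sigma bonds and two double bonds given up, all in the same step.

Take the first reactant, `C/[N:1]=[N+:3](\C)[N-:4]C(C)=O`. Three nitrogens stand in a row: N4, N3, N1. N4 carries the acetyl group and the formal minus charge. N3, in the middle, carries a methyl group and the formal plus charge, and it is joined to N1 by the double bond. N1 carries the other methyl group. The open ends of the chain are N4 and N1, and those are the two atoms that pick up carbon.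

The second reactant, `[CH:6]1=[CH:2]C1`, is a three-membered ring: C2 and C6 joined by the double bond, closed by a methylene carbon. C2 and C6 each carry one hydrogen, and only the labels tell them apart as drawn.

Now the product, `CC(=O)[N:4]1[C@H:6]2C[C@H:2]2[N:1](C)[N:3]1C`. N1 lands on C2 and N4 lands on C6, so the chain and the carbon pair close a five-membered ring: N4, N3, N1, C2, C6. C2 and C6 belong to both rings, and the three-membered ring keeps its methylene carbon, so the product is a fused bicycle. Every nitrogen ends with three single bonds and the formal charges are gone. N3 and N1 still hold their methyl groups, N4 still holds its acetyl group, and N4 stays bound to N3 by a single bond on both sides of the arrow.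

Between these two ends lies one saddle point, and its shape is endo.

Each number in a solvent rests on single points at the gas-phase geometries, in electronic energy at B3LYP-D3(BJ)/def2-SVP, and is set against the gas phase; the barrier is counted from the complex of the two partners; up to 0.5 kcal/mol counts as about the same.

The calculation gives this step a barrier of 5.8 kcal/mol in the gas phase.

In acetonitrile the conductor-like model raises the barrier by 1.9 kcal/mol and SMD raises it by 2.1 kcal/mol.

In toluene the conductor-like model raises the barrier by 1.0 kcal/mol and SMD raises it by 0.9 kcal/mol.

In the conductor-like model the barrier comes out 0.9 kcal/mol higher in acetonitrile than in toluene.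

Charges are IAO charges.

The labelled atoms are the three nitrogens N1, N3 and N4 and the two ring carbons C2 and C6, where N1-C2 and N4-C6 form and N1-N3 and C2-C6 each drop to a single bond.

Signs aside, the labelled atoms bear 0.19 e less charge at the transition state than at the reactant end of the path.

In every 100 steps computed alike whose labelled atoms bear over 0.10 e less charge, signs aside, at the transition state, acetonitrile in the conductor-like model lowers the barrier in 30, raises it in 35 and leaves it about the same in 35: this step belongs to the 35 with the higher barrier; in SMD acetonitrile raises this step's barrier.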